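`C[C:6]#[CH:7].CC[S:8][OH:9]`

Bonds to make and break: C7-H9 and C6-S8 form and O9-H9 breaks, in `C[C:6]#[CH:7].CC[S:8][OH:9]>>CC[S@:8]([C:6](C)=[CH2:7])=[O:9]`. The step drawn here, read from left to right, is a syn addition of a sulfenic acid to an alkyne over five centres, giving the vinyl sulfoxide. The alkyne is propyne: C6 carries the methyl group, C7 carries a single hydrogen, and a triple bond joins the two. The other partner is ethanesulfenic acid, with an ethyl group and O9 on S8, and H9 on O9. H9 is the hydrogen that moves: O9 gives it up and C7 takes it, while S8 attaches to C6, the carbon bearing the methyl group. New in the product: C7-C6 is a double bond, C7 is a methylene end with two hydrogens, C6 bears the methyl group and sulfur, and S8, drawn as a stereocentre, bears the ethyl group, C6 and a doubly bonded O9. Electronic energies in the gas phase, barriers from the separated molecules; both levels on geometries from B3LYP-D3(BJ)/def2-SVP. This step's barrier reads 13.8 kcal/mol at B3LYP/def2-SVP and 8.1 kcal/mol at B3LYP-D3(BJ)/def2-SVP, a move by -5.7 kcal/mol. The median move among 338 steps of its class computed alike is -6.4 kcal/mol; the middle eight tenths reach from -9.1 kcal/mol to -5.1 kcal/mol: this step lies inside that span. For a next step computed alike, put the B3LYP-D3(BJ)/def2-SVP barrier at the B3LYP/def2-SVP barrier plus the class's median, allowance 2.7 kcal/mol: of the steps counted, eight of ten or more bear that out. Before anything is added, this step's two barriers stand 5.7 kcal/mol apart; the sum with the median, 7.4 kcal/mol, is 0.7 kcal/mol off, within the allowance. This step is itself among the 338 steps counted.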